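`C[C:8]1=[CH:4][C@H:9](c2ccc([N+](=O)[O-])cc2)[O:1]1`

As someone who makes molecules, I start with what hangs on the ring. The ring as drawn has four members, and it holds one oxygen and a carbon-carbon double bond. C8 carries the methyl group and is joined to O1. C4 carries a single hydrogen. C9 carries a hydrogen and a phenyl ring with a nitro group opposite the point of attachment, and it closes the ring back to O1. The reaction as drawn is `C[C:8]1=[CH:4][C@H:9](c2ccc([N+](=O)[O-])cc2)[O:1]1>>C[C:8](/[CH:4]=[CH:9]/c1ccc([N+](=O)[O-])cc1)=[O:1]`. Reading across, O1-C9 breaks. O1-C8 rises to a double bond, C4-C9 rises to a double bond, and C8-C4 drops to a single bond, all in the same step. The methyl group and the nitro-bearing ring stay where they are, and the product is an open-chain ketone with a carbon-carbon double bond leading to the aromatic ring.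

The step drawn here, read from left to right, is a four-electron ring opening of a 2H-oxete.

Anyone planning to make or keep this ring has practical questions. How high is the barrier to opening it? What is the energy balance between ring and ketone? And how far does each answer depend on the level of theory?

The saddle point and the minima on both sides were optimised at B3LYP-D3(BJ)/def2-SVP, and each other level here is a single point on those structures. What follows is electronic energy at B3LYP-D3(BJ)/def2-SVP in the gas phase wherever nothing else is named, with each barrier counted from the reactant at its lowest located minimum. The calculation gives the ring opening a 19.6 kcal/mol barrier in electronic energy above the reactant at its lowest located minimum at B3LYP-D3(BJ)/def2-SVP in the gas phase. The balance of the step is a reaction energy of -30.7 kcal/mol in electronic energy between the separate, relaxed molecules of the two sides at B3LYP-D3(BJ)/def2-SVP in the gas phase.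

What happens when only the basis set is exchanged? Here the ring opening has an 18.7 kcal/mol barrier in electronic energy above the reactant at its lowest located minimum at B3LYP-D3(BJ)/6-31G(d)//B3LYP-D3(BJ)/def2-SVP in the gas phase. The balance of the step comes out as a reaction energy of -30.9 kcal/mol in electronic energy between the separate, relaxed molecules of the two sides at B3LYP-D3(BJ)/6-31G(d)//B3LYP-D3(BJ)/def2-SVP in the gas phase. Set against the level of the structures, in electronic energy in the gas phase, the change from B3LYP-D3(BJ)/def2-SVP to B3LYP-D3(BJ)/6-31G(d)//B3LYP-D3(BJ)/def2-SVP moves the barrier, counted from the reactant at its lowest located minimum, by 1.0 kcal/mol, which counts as about the same.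

And with the basis set kept and another functional in its place? The ring opening now has a 23.7 kcal/mol barrier in electronic energy above the reactant at its lowest located minimum at PBE0-D3(BJ)/def2-SVP//B3LYP-D3(BJ)/def2-SVP in the gas phase. For the balance of the step, the calculation has a reaction energy of -25.6 kcal/mol in electronic energy between the separate, relaxed molecules of the two sides at PBE0-D3(BJ)/def2-SVP//B3LYP-D3(BJ)/def2-SVP in the gas phase. Set against the level of the structures once more, in electronic energy in the gas phase, the change from B3LYP-D3(BJ)/def2-SVP to PBE0-D3(BJ)/def2-SVP//B3LYP-D3(BJ)/def2-SVP raises the barrier, counted from the reactant at its lowest located minimum, by 4.1 kcal/mol.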